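`Clc1cccc([N+:4](=[CH2:7])[CH-:8]/[CH:10]=[CH:2]\[CH3:5])c1`

A methyl carbon, C5, and a methylene carbon, C7, are the reacting atoms of `Clc1cccc([N+:4](=[CH2:7])[CH-:8]/[CH:10]=[CH:2]\[CH3:5])c1>>Clc1cccc([N:4]([CH3:7])/[CH:8]=[CH:10]\[CH:2]=[CH2:5])c1`. As drawn, from left to right, this step is a [1,6] shift of hydrogen from a methyl group, cis to the dipole on the far carbon of the vinyl group, to the methylene end of a vinyl azomethine ylide, giving an N-methyl-1-aminodiene. The reactant is an azomethine ylide with a formal positive charge on N4 and a formal negative charge on C8. C7 stands on N4, and N4 also carries a phenyl ring with a chlorine meta to the nitrogen. C5 stands on C2, and it is drawn cis to C8 across the double bond between C2 and C10. C5 carries three hydrogens, one of them H5, and C7 carries two. The chain C5, C2, C10, C8, N4, C7 links the two reacting carbons through six atoms, ends included. The product is a tertiary amine and carries no formal charge. In it, H5-C7 forms, which makes C7 a methyl carbon on N4. H5-C5 breaks, and C5 remains with two hydrogens as the methylene end of the diene. N4-C7 drops to a single bond. C5-C2 rises to a double bond, and C2-C10 drops to a single bond. C10-C8 rises to a double bond, drawn with N4 and C2 cis to each other. Everything here is at B3LYP-D3(BJ)/def2-SVP in the gas phase, the geometries and harmonic frequencies too; throughout this class one molecule becomes another; each reaction energy is the difference between the reactant and the product, each at its lowest located minimum: what the product side has, less what the reactant side has. This step has an electronic reaction energy of -26.2 kcal/mol; with zero-point energy it stands at -24.9 kcal/mol: a correction of +1.3 kcal/mol. With the count of molecules unchanged no vibration is won from free motion or lost to it; each vibration holds zero-point energy even at absolute zero, and the correction comes from how stiff the vibrations are on either side. Class aside, over 17,607 computed steps in which one molecule becomes another, none larger than 26 non-hydrogen atoms, the middle one of the corrections is 0.0 kcal/mol; four in five stay between -0.9 kcal/mol and +1.9 kcal/mol; for a step whose class is not counted, that gives the rule by the count of molecules: the electronic reaction energy as it stands, margin 1.9 kcal/mol. In this class by itself 127 steps are counted: a median correction of +1.0 kcal/mol, with four in five from +0.6 kcal/mol to +1.6 kcal/mol; this step lies inside that range. To estimate the reaction energy with zero-point energy of a further step of this class, add 1.0 kcal/mol to its electronic reaction energy and allow a margin of 0.6 kcal/mol, that range's farthest reach from its median, which covers at least four in five of the counted steps; the two margins come from how far the corrections scatter; the error of the level itself is in neither; this class's margin exceeds half of its median correction (0.6 kcal/mol against 1.0 kcal/mol): four in five counted steps are corrected the same way, by anything from +0.6 kcal/mol to +1.6 kcal/mol, so the class's rule gives the sign rather than the amount. This step by the count of molecules: -26.2 kcal/mol unchanged, against -24.9 kcal/mol from the calculation, a gap of 1.3 kcal/mol, inside the count's margin of 1.9 kcal/mol. By the class's median, -26.2 kcal/mol plus 1.0 kcal/mol, the estimate for this step is -25.2 kcal/mol: a gap of 0.3 kcal/mol to the computed -24.9 kcal/mol, inside the class's margin of 0.6 kcal/mol; of the two the class's rule lands nearer.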